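What exactly stands on the page? `F/[CH:7]=[CH:3]/[CH:9]=[CH2:4].C[C:6](C=O)=[CH2:2]>>C[C@:6]1(C=O)[C@@H:7](F)[CH:3]=[CH:9][CH2:4][CH2:2]1`. The forecaster thought at once that the two forming bonds, C4-C2 and C7-C6, would be quite different in length at the transition state.

Before weighing that, what can be read off the drawing? The step drawn here, read from left to right, is a Diels-Alder reaction. Partner A is `[CH2:4]=[CH:9]/[CH:3]=[CH:7]/F`, which bears C3, C4, C7 and C9, and partner B is `[CH2:2]=[C:6](C)C=O`, which bears C2 and C6. Two bonds form, C4-C2 and C7-C6, and a six-membered ring closes. C9-C3 rises to a double bond, while C4-C9, C3-C7 and C2-C6 each drop to a single bond. C4 and C2 are both terminal methylene carbons. C7 bears the fluorine, and C6 bears a methyl group and the formyl group.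

What would have to be known about each new bond? The forecaster reasoned that C4-C2 would form well ahead, since its two methylene ends should be electronically matched and open. It reasoned that C7-C6 would stay long, with a fluorine-bearing carbon meeting a carbon that carries both methyl and aldehyde groups. And the height of the pass? The forecaster expected the forming quaternary centre to raise the barrier, and it thought the fluorine should reduce the nucleophilicity of the diene somewhat. The forecaster concluded that both forming bonds would remain long and the diene only partly flattened, and that the transition state would lie early on the path.

Now the test, one item at a time. Is the stationary point a genuine saddle? The optimised structure has a single imaginary frequency of 413i cm-1. How long is the bond between the two methylene ends? The calculation finds a C4-C2 distance of 2.06 Å at the transition state. The forecast of 2.20 Å for C4-C2 was 0.14 Å too long, which counts as a hit. And the bond at the substituted end? The same structure shows a C7-C6 distance of 2.61 Å. The forecast of 2.45 Å for C7-C6 was 0.16 Å too short. For scale, the finished ring has a C4-C2 distance of 1.53 Å at the product end of the path and a C7-C6 distance of 1.54 Å.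

Distances alone leave open how far each bond has come, so what do the bond orders say? By bond order is meant the Wiberg bond order in the IAO basis, by charge the IAO charge, at B3LYP-D3(BJ)/def2-SVP. At the saddle point the two forming bonds show a C4-C2 bond order of 0.47 at the transition state and a C7-C6 bond order of 0.18. Inside partner A the structure carries a C9-C3 bond order of 1.34, a C4-C9 bond order of 1.45 and a C3-C7 bond order of 1.54. Which bond carries the motion across the pass? Of the stretching of the two forming bonds in the imaginary mode, C4-C2 makes up 82%. Is there any intermediate stage to allow for? Along the path the bonds change in one stage. How much of the change is done by this point? C4-C2 has covered 46% of the way to its product bond order at the transition state, and C7-C6 has covered 18% of the way to its product bond order. The two forming bonds have made 32% of their change in bond order on average. The blind forecast that the transition state would be early holds: the saddle point is early.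

Only the energies remain, and they need a stated footing. Energies are given in electronic energy at B3LYP-D3(BJ)/def2-TZVP//B3LYP-D3(BJ)/def2-SVP in the gas phase and a barrier is counted from the separated molecules, unless something else is named. What lies between the two ends of the step? The calculation has a -33.8 kcal/mol reaction energy in electronic energy between the separate, relaxed molecules of the two sides at B3LYP-D3(BJ)/def2-TZVP//B3LYP-D3(BJ)/def2-SVP in the gas phase. What does the pass cost, and where does that cost go? The 16.7 kcal/mol of electronic energy to distort partner A, the 13.0 kcal/mol of electronic energy to distort partner B and the electronic interaction energy of -18.3 kcal/mol between them add up to the barrier of 11.4 kcal/mol in electronic energy above the separated molecules at B3LYP-D3(BJ)/def2-SVP in the gas phase. Does the height stay put from one method to the next? With the saddle point and the minima on both sides kept as optimised at B3LYP-D3(BJ)/def2-SVP, the barrier in electronic energy above the separated molecules in the gas phase comes to 11.4 kcal/mol at B3LYP-D3(BJ)/def2-SVP, 13.3 kcal/mol at PBE0-D3(BJ)/def2-TZVP, 19.0 kcal/mol at ωB97M-V/def2-TZVP, 18.0 kcal/mol at ωB97X-D/6-311+G(d,p) and 16.1 kcal/mol at B3LYP-D3(BJ)/def2-TZVP. The blind forecast of 20.0 kcal/mol for the barrier in electronic energy above the separated molecules at B3LYP-D3(BJ)/def2-TZVP//B3LYP-D3(BJ)/def2-SVP in the gas phase was 3.9 kcal/mol too high. On the same geometries the more reliable ωB97M-V/def2-TZVP gives this step a reaction energy of -44.0 kcal/mol.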